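In `Fc1cccc([N:8]=[N+:5]=[N-:9])c1.O=[N+]([O-])[CH:2]=[CH2:1]>>O=[N+]([O-])[C@H:2]1[N:9]=[N:5][N:8](c2cccc(F)c2)[CH2:1]1`, the two carbons of the alkene carry different groups as drawn: C2 bears a nitro group and one hydrogen, and C1 is a methylene end with two hydrogens. The nitrogen of the nitro group is bonded directly to C2, and that group carries a formal positive charge on its nitrogen and a formal negative charge on one oxygen. This alkene is nitroethene. Its partner is an aryl azide, a chain of three nitrogens. N8 carries the aromatic ring, N5 is the central atom with a formal positive charge, and N9 is the terminal atom with a formal negative charge. The aromatic ring is a benzene ring with a fluorine meta to the azide group. The substituted end of the alkene meets the terminal end of the azide, where N9-C2 forms. In the same step, N8-C1 forms, joining the nitrogen that carries the aromatic ring to the methylene end. C1-C2 and N5-N8 each drop to a single bond. The product holds a new ring of five atoms, three nitrogens and two carbons, and these three nitrogens carry no formal charge. C2 now bears the nitro group, one hydrogen and two ring neighbours, and it is drawn as a stereocentre with a single configuration. We have computed 33 reactions of this reaction's class ourselves and counted them into a card (a summary in numbers, counted over reactions of one class); as drawn, each of them is a 1,3-dipolar cycloaddition of an azide to an alkene; they all pair an azide with a monosubstituted alkene; for each the path counted is the one that bonds the substituted carbon of the alkene to the terminal nitrogen of the azide. At ωB97M-V/def2-TZVP//B3LYP-D3(BJ)/def2-SVP in the gas phase, all energies are electronic; a barrier counts from the separated molecules. The card's median barrier is 18.4 kcal/mol, and eight of ten of its barriers lie between 16.0 kcal/mol and 23.8 kcal/mol. Tried on its own members, each left out in turn, the median of the others misses the calculated barrier by 2.7 kcal/mol on the mean; 45% of these estimates lie within two kcal/mol. This reaction's own estimate, made without it, is 18.5 kcal/mol. 15.9 kcal/mol is the barrier from this reaction's own calculation. This reaction's barrier falls at the lower edge of the span of eight of ten of the card's barriers, within 0.1 kcal/mol of that end. The estimate is 2.6 kcal/mol too high; this miss is about as large as the card's mean error, 2.7 kcal/mol. At the saddle point, N8-C1 measures 2.03 Å to 2.17 Å in eight of ten of the card's reactions, 2.11 Å by the card's estimate and 2.04 Å in the calculation; N9-C2 measures 2.13 Å to 2.25 Å in eight of ten of the card's reactions, 2.19 Å by the card's estimate and 2.20 Å in the calculation. Of the two forming bonds, estimate and calculation have the same one as the longer: N9-C2.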